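`C[C:3]#[N+:8][CH2-:6].CCS[CH:7]=[CH2:4]`

Notes to self on this cycloaddition. Bonds to make: C3-C4 forms and C6-C7 forms. No bond is cut outright as drawn; C4-C7 drops to a single bond, and C3-N8 drops to a double bond. The whole thing, with labels: `C[C:3]#[N+:8][CH2-:6].CCS[CH:7]=[CH2:4]>>CCS[C@@H:7]1[CH2:6][N:8]=[C:3](C)[CH2:4]1`.

Reading the partners. `C[C:3]#[N+:8][CH2-:6]` has three reacting atoms in a row: C3, N8, C6. C3 carries a methyl group and is triply bonded to N8, which has the formal positive charge. C6 is the methylene end with the formal negative charge. `CCS[CH:7]=[CH2:4]` is an alkene: C4 is the unsubstituted methylene end, C7 carries the ethylthio group. In the product `CCS[C@@H:7]1[CH2:6][N:8]=[C:3](C)[CH2:4]1` the ring is five-membered, and going round it reads C7, C6, N8, C3, C4. N8 and C3 are drawn with a double bond, the methyl group stays on C3, and the sulfur substituent sits on the stereocentre C7, next to C6.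

Questions to carry along the path. Where does the transition state lie within the stretch in which the bonds change? How high is it? Do the bonds change in one go or in separate episodes? How do the two new bonds compare at the top?

Conventions, once. For the bonding numbers, by bond order is meant the Wiberg bond order in the IAO basis, by charge the IAO charge. For the energies, what follows is electronic energy at B3LYP-D3(BJ)/def2-SVP in the gas phase wherever nothing else is named, with each barrier counted from the complex of the two partners.

Start at the reactant end and look at the two carbon-carbon gaps that have to close. 1% into the stretch of the path in which the bonds change, the electronic energy at B3LYP-D3(BJ)/def2-SVP in the gas phase stands at 3.5 kcal/mol above the complex of the two partners; C3-C4 is 2.77 Å long (bond order 0.07), C6-C7 is 3.02 Å long (0.05).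

Next thing to find is the top of the profile. In the calculation, the transition state comes at 42% of the stretch of the path in which the bonds change. What do the two gaps look like right there? 42% into the stretch of the path in which the bonds change, the electronic energy at B3LYP-D3(BJ)/def2-SVP in the gas phase stands at 6.4 kcal/mol above the complex of the two partners; C3-C4 is 2.37 Å long (bond order 0.25), C6-C7 is 2.59 Å long (0.21). On the position of the top, judged by how far the bond changes have come, the transition state is early. On the comparison of the two new bonds, C3-C4 and C6-C7 are about equally far along at the transition state.

The height itself: the path's own level gives a barrier of 6.4 kcal/mol in electronic energy above the complex of the two partners at B3LYP-D3(BJ)/def2-SVP in the gas phase. A single-point energy on the same geometries yields a barrier of 7.6 kcal/mol in electronic energy above the complex of the two partners at ωB97M-V/def2-TZVP//B3LYP-D3(BJ)/def2-SVP in the gas phase.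

As for the number of episodes, along the path the bonds change in one stage. The midpoints of the two new bonds are worth noting for later: C3-C4 reaches half of its change at 59% of the stretch of the path in which the bonds change, and C6-C7 reaches half of its change at 62% of that stretch.

Now past the top, on the product side. Again look at the two gaps and at the energy relative to the starting complex. 76% into the stretch of the path in which the bonds change, the electronic energy at B3LYP-D3(BJ)/def2-SVP in the gas phase stands at 16.2 kcal/mol below the complex of the two partners; C3-C4 is 1.93 Å long (bond order 0.77), C6-C7 is 2.08 Å long (0.72).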